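Seeing the two structures, the forecaster thought of a cycloaddition that would close a ring of five atoms in a single act. The molecules are `N#CC[N:3]=[N+:2]=[N-:7]` and `COC(OC)[CH:8]=[CH2:6]`, and the ring they give is `COC(OC)[C@@H:8]1[N:7]=[N:2][N:3](CC#N)[CH2:6]1`. As drawn, N3-C6 forms and N7-C8 forms, and no bond is marked as breaking. To fix the names, partner A is `N#CC[N:3]=[N+:2]=[N-:7]`, which bears N2, N3 and N7, and partner B is `[CH2:6]=[CH:8]C(OC)OC`, which bears C6 and C8.

What would the climb cost? The forecaster reasoned that the price should lie in bending the chain of three nitrogen atoms and in pyramidalising the two alkene carbons. It thought that the acetal group on C8 would do next to nothing to help the alkene along. It reasoned that the cyanomethyl group on N3 would not change the character of its partner much. The forecaster argued that an addition of this unassisted sort should be slow. It reasoned that counting from a complex would mean that part of the cost of ordering was already paid. From these thoughts its number for the barrier would follow.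

How long would the two new bonds be at the saddle point? The forecaster expected both to lie in the usual range for carbon-nitrogen bonds that are being made in a cycloaddition. It expected N3-C6 to be the shorter one, since the methylene end C6 was thought to be open and to carry the alkene's largest orbital lobe. The bond to C8 should then be the longer of the two.

Where on the path would the saddle point sit? The forecaster pictured both new bonds as roughly midway and the nitrogen chain as only partly bent. It concluded that the transition state would be central.

Now the geometry of the optimised saddle point, where the reacting atoms form a ring of five atoms. The bond to the methylene end comes out with an N3-C6 distance of 2.16 Å at the transition state. On this distance, the forecast of 2.17 Å for N3-C6 is 0.01 Å longer than the calculated value and counts as a hit.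

The other new bond joins the end nitrogen to the carbon that bears the acetal group. Here the optimised structure has an N7-C8 distance of 2.18 Å. The forecast of 2.28 Å for N7-C8 is 0.10 Å longer than the calculated value and counts as a hit. For scale, the ring once closed shows an N3-C6 distance of 1.47 Å at the product end of the path and an N7-C8 distance of 1.49 Å. The vibration that carries the system over the top is a single imaginary frequency of 383i cm-1.

What does it cost to reach this geometry? A word on conventions is needed here: the level is B3LYP-D3(BJ)/def2-TZVP//B3LYP-D3(BJ)/def2-SVP in the gas phase and the energies are given in free energy (harmonic, 1 M), unless something else is named; a barrier is counted from the complex of the two partners. Splitting the electronic climb into its parts, the electronic distortion energy of partner A at B3LYP-D3(BJ)/def2-SVP in the gas phase, 20.2 kcal/mol, is larger than that of partner B, 6.7 kcal/mol. Set against these two costs is an electronic interaction energy of -18.2 kcal/mol between the two distorted partners at the transition state at B3LYP-D3(BJ)/def2-SVP in the gas phase. The orbitals of the separate partners can be asked as well, and there the gap from the HOMO of partner A to the LUMO of partner B at B3LYP-D3(BJ)/def2-SVP, 7.9 eV, is larger than the gap from the HOMO of partner B to the LUMO of partner A at B3LYP-D3(BJ)/def2-SVP, 5.7 eV.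

How high is the barrier itself? Among the other functionals, one gives a barrier of 21.1 kcal/mol in free energy (harmonic, 1 M) above the complex of the two partners at PBE0-D3(BJ)/def2-TZVP//B3LYP-D3(BJ)/def2-SVP in the gas phase. Another gives a barrier of 23.6 kcal/mol in free energy (harmonic, 1 M) above the complex of the two partners at M06-2X/6-311+G(d,p)//B3LYP-D3(BJ)/def2-SVP in the gas phase. The reference calculation arrives at a barrier of 22.0 kcal/mol in free energy (harmonic, 1 M) above the complex of the two partners at B3LYP-D3(BJ)/def2-TZVP//B3LYP-D3(BJ)/def2-SVP in the gas phase. As to the height, the blind forecast of 27.0 kcal/mol for the barrier in free energy (harmonic, 1 M) above the complex of the two partners at B3LYP-D3(BJ)/def2-TZVP//B3LYP-D3(BJ)/def2-SVP in the gas phase lies 5.0 kcal/mol over the calculated value. Beyond the saddle point the ring lies at a reaction energy of -13.4 kcal/mol in free energy (harmonic, 1 M) between the minima at the two ends of the path at B3LYP-D3(BJ)/def2-TZVP//B3LYP-D3(BJ)/def2-SVP in the gas phase.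

How far have the bonds come at the top? For that question, by bond order is meant the Wiberg bond order in the IAO basis, by charge the IAO charge, at B3LYP-D3(BJ)/def2-SVP. As for the flow of charge between the two molecules, partner A has taken up 0.05 e of charge at the transition state. By this count N3-C6 has made 33% of its change in bond order at the transition state, and N7-C8 has made 34% of its change in bond order. The alkene bond is found as C6-C8 with a bond order of 1.57. Concerning the place of the saddle point on the path, the blind forecast that the transition state would be central does not hold: the saddle point is early. On the same geometries the more reliable ωB97M-V/def2-TZVP puts this step's reaction energy about 9 kcal/mol lower than B3LYP-D3(BJ)/def2-TZVP does, which would make it about -22 kcal/mol in free energy.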